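The forecaster thought first of a four-membered ring of reacting atoms. The structure invites that reading. In `NC1OC1[CH2:8][OH:4]` the carbinol carbon C8 carries the hydrogen H8 and the hydroxyl oxygen O4, and O4 carries H4. The products are `NC1OC1[CH:8]=[O:4]` and `[H][H]`. Two bonds to hydrogen have to go and one has to come: C8-H8 breaks, O4-H4 breaks, and H4-H8 forms, while C8-O4 rises to a double bond. The atoms C8, O4, H4 and H8 close the ring of four through which all of this passes.

The forecaster reasoned that two strong single bonds would have to be given up at once inside a tight ring, so it expected a difficult thermal elimination. It thought that the two hydrogens would meet as a protic and a hydridic partner on neighbouring heavy atoms. The forecaster judged that the aminooxirane ring attached to C8 should disturb the climb only slightly, and it expected that the substituent would ease the departure of H8 a little. The barrier was therefore expected to lie close to that of a plain primary alcohol. The forecaster argued that aldehyde and dihydrogen would be the poorer side of the equation, so it expected a late transition state. From that position it inferred that C8-H8 should be strongly stretched, and that the two hydrogens should already stand close to their final separation.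

What does the geometry of the saddle point look like? The calculation starts from a C8-H8 distance of 1.11 Å at the reactant end of the path and an O4-H4 distance of 0.97 Å. At the saddle point it gives lengths of 1.01 Å for H4-H8 and 1.49 Å for C8-H8 and 1.39 Å for O4-H4 at the transition state. Free dihydrogen is reached with an H4-H8 distance of 0.76 Å at the product end of the path.

How far has each bond gone? For this question the bond orders are of Wiberg's kind, in the IAO basis and the charges are IAO charges, at B3LYP-D3(BJ)/def2-SVP. By that count, O4-H4 has made 79% of its change in bond order at the transition state, and C8-H8 has made 60% of its change in bond order. For the new bond, H4-H8 has made 27% of its change in bond order. Over the whole ring, the three forming and breaking bonds have made 56% of their change in bond order on average. The calculation also gives a synchronicity of 0.75 at the transition state, and the path runs in one stage. The charges speak to the character of the two hydrogens: the calculation puts -0.05 e on H8 at the transition state and 0.36 e on H4.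

The energies come next, and for them the level is ωB97M-V/def2-TZVP//B3LYP-D3(BJ)/def2-SVP in the gas phase and the energies are given in electronic energy, unless something else is named; a barrier is counted from the minimum at the reactant end of the path. The two ends of the path are separated by a reaction energy of 28.3 kcal/mol in electronic energy between the minima at the two ends of the path at ωB97M-V/def2-TZVP//B3LYP-D3(BJ)/def2-SVP in the gas phase. For the height of the climb, the calculation finds that the same saddle point gives a barrier in electronic energy above the minimum at the reactant end of the path in the gas phase of 92.2 kcal/mol at B3LYP-D3(BJ)/def2-SVP, 95.4 kcal/mol at M06-2X/def2-TZVP and 94.1 kcal/mol at ωB97M-V/def2-TZVP.

The verdicts can now be taken item by item. On the height of the climb: the blind forecast of 82.0 kcal/mol for the barrier in electronic energy above the minimum at the reactant end of the path at ωB97M-V/def2-TZVP//B3LYP-D3(BJ)/def2-SVP in the gas phase came out 12.1 kcal/mol too low. On the place of the saddle point along the path: the blind forecast that the transition state would be late does not hold: this is a central transition state. On the new bond between the hydrogens: the blind forecast of 0.98 Å for H4-H8 at the transition state came out 0.03 Å too short, which counts as a hit. On the carbon-hydrogen bond that is given up: the forecast of 1.52 Å for C8-H8 came out 0.03 Å too long, which counts as a hit.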